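On the two sides of `C/[CH:6]=[CH:2]\[CH:9]=[CH2:7].FC(F)(F)c1cccc([CH:5]=[O:3])c1>>C[C@@H:6]1[CH:2]=[CH:9][CH2:7][C@H:5](c2cccc(C(F)(F)F)c2)[O:3]1`, C6 carries a methyl group and C7 is the methylene end of the diene. C5 carries a hydrogen and an aryl ring with a trifluoromethyl group in the meta position, and O3 is the carbonyl oxygen with no further substituent.

Which bonds must change? The step drawn here, read from left to right, is a hetero-Diels-Alder reaction of a diene with a heterodienophile. The new bonds are C7-C5 and C6-O3, and they close a ring of six atoms. C5-O3 drops to a single bond, C2-C9 rises to a double bond, and C7-C9 and C2-C6 drop to single bonds. The product has the methyl group on C6 and the aryl ring on C5, with O3 between these two carbons.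

What should such a step cost? From the structures the forecaster reasoned that a carbonyl group is a far less willing partner than an alkene. It reasoned that the carbon-oxygen double bond is strong and polar. It thought the trifluoromethyl group would lower the acceptor orbital of the aldehyde somewhat, but it judged that effect to be small from the meta position. The forecaster expected the methyl group on C6 to exact a cost as the diene reaches its reactive shape. The forecaster expected a barrier somewhat above that of a plain carbon-only cycloaddition.

And what should the step release? The forecaster reasoned that two pi bonds are traded for two sigma bonds and that the aldehyde gives up its conjugation with the aryl ring. The forecaster expected the step to run downhill and expected it to be less downhill than an all-carbon cycloaddition.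

How high is the saddle point? Unless the sentence names something else, read every energy as electronic energy at ωB97M-V/def2-TZVP on geometries from B3LYP-D3(BJ)/def2-SVP in the gas phase and every barrier as measured from the separated molecules. The path computed for this step runs through the exo saddle point. The calculation places the step at a 29.3 kcal/mol barrier at ωB97M-V/def2-TZVP//B3LYP-D3(BJ)/def2-SVP in the gas phase, in electronic energy, above the separated molecules. The blind forecast of 31.0 kcal/mol for the barrier in electronic energy above the separated molecules at ωB97M-V/def2-TZVP//B3LYP-D3(BJ)/def2-SVP in the gas phase was 1.7 kcal/mol too high, which counts as a hit.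

What happens to that barrier as the kind of energy changes? With zero-point energy included, the step shows a 31.0 kcal/mol barrier at ωB97M-V/def2-TZVP//B3LYP-D3(BJ)/def2-SVP in the gas phase, in electronic energy with zero-point energy, above the separated molecules. The next quantity is the heat taken up at constant pressure on the way to the saddle point. In enthalpy, the same saddle point stands at a 30.1 kcal/mol barrier at ωB97M-V/def2-TZVP//B3LYP-D3(BJ)/def2-SVP in the gas phase, in enthalpy, above the separated molecules. Free energy comes next, with a 44.3 kcal/mol barrier at ωB97M-V/def2-TZVP//B3LYP-D3(BJ)/def2-SVP in the gas phase, in free energy (harmonic, 1 atm), above the separated molecules. With the low modes after Grimme, the figure is a 45.4 kcal/mol barrier at ωB97M-V/def2-TZVP//B3LYP-D3(BJ)/def2-SVP in the gas phase, in free energy (low modes after Grimme, 1 atm), above the separated molecules.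

And the standard state? The harmonic treatment then gives a 42.4 kcal/mol barrier at ωB97M-V/def2-TZVP//B3LYP-D3(BJ)/def2-SVP in the gas phase, in free energy (harmonic, 1 M), above the separated molecules. The low modes after Grimme give a 43.5 kcal/mol barrier at ωB97M-V/def2-TZVP//B3LYP-D3(BJ)/def2-SVP in the gas phase, in free energy (low modes after Grimme, 1 M), above the separated molecules.

Where does the step lead? The step comes to a -27.7 kcal/mol reaction energy at ωB97M-V/def2-TZVP//B3LYP-D3(BJ)/def2-SVP in the gas phase, in electronic energy, between the separate, relaxed molecules of the two sides. The blind forecast of -17.0 kcal/mol for the reaction energy in electronic energy between the separate, relaxed molecules of the two sides at ωB97M-V/def2-TZVP//B3LYP-D3(BJ)/def2-SVP in the gas phase was 10.7 kcal/mol too high. The path has a -24.6 kcal/mol reaction energy at ωB97M-V/def2-TZVP//B3LYP-D3(BJ)/def2-SVP in the gas phase, in electronic energy, between the minima at the two ends of the path. The same path also has a -19.6 kcal/mol reaction energy at B3LYP-D3(BJ)/def2-SVP in the gas phase, in electronic energy, between the minima at the two ends of the path.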